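The forecaster thought first of the driving force in this reaction: `COC(=O)[C@H]1[C@@H](S(C)(=O)=O)[C@H:2]2[CH:9]=[N:5][C@:8]1(C)[N:1]=[N:3]2>>COC(=O)[C@H]1[C@@H](S(C)(=O)=O)[CH:2]=[CH:9][N:5]=[C:8]1C.[N:3]#[N:1]`. As drawn, from left to right, this step is a retro-Diels-Alder loss of dinitrogen from the bicyclic adduct of an azine and an alkene.

Start with what the drawing shows. Counting round the six-membered ring from C8, one meets N5, C9, C2, the carbon with the sulfone, the carbon with the ester, and then C8 again. A bridge of two nitrogens, N1 and N3, joined by a double bond, spans this ring from C8 to C2. C8 carries a methyl group and is bonded to N5. C2 carries a hydrogen and is bonded to C9 and to the carbon with the sulfone. C8-N1 and N3-C2 break, N1-N3 rises to a triple bond, and the two bridge nitrogens leave as dinitrogen. In the ring that stays behind, C2-C9 rises to a double bond, C8-N5 rises to a double bond, and C9-N5 drops to a single bond. The ester and the sulfone are carried over unchanged as drawn.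

With dinitrogen leaving and a conjugated nitrogen ring left behind, the step should release a great deal of energy. The transition state should then come early and still look like the reactant. The forecaster reasoned that C8 would be helped by its methyl group and by the double bond to N5 that it would enter. The sulfone next to C2 should offer no such help to any positive charge there. The forecaster concluded that C8-N1 should stretch further than N3-C2 at the transition state. The forecaster thought the relief of opening the bridged skeleton and the very stable products should lower the barrier.

Now to the calculation, beginning with the two bonds that break. The reactant as optimised has C8-N1 measuring 1.53 Å at the reactant end of the path and N3-C2 measuring 1.52 Å. The saddle point between reactant and products has C8-N1 measuring 1.79 Å at the transition state. The forecast of 2.10 Å for C8-N1 is 0.31 Å longer than the calculated value. Across the bridge, the same structure has N3-C2 measuring 1.83 Å. The forecast of 1.85 Å for N3-C2 is 0.02 Å longer than the calculated value and counts as a hit. N3-C2 at the transition state, 1.83 Å, is longer than C8-N1, 1.79 Å.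

Bond orders come next, and the charges are IAO charges and the bond orders are of Wiberg's kind, in the IAO basis, at B3LYP-D3(BJ)/def2-SVP. The two breaking bonds keep a bond order of 0.59 for C8-N1 at the transition state and a bond order of 0.58 for N3-C2. Set against where each bond started and where it ends, C8-N1 stands at 34% of its change in bond order, and N3-C2 stands at 36% of its change in bond order. On average the two breaking bonds stand at 35% of their change in bond order. The blind forecast that the transition state would be early holds: this is an early transition state. N3-C2 and C8-N1 are about equally far along at the transition state.

That leaves the ring and the two nitrogens on their way out. The ring bonds in this structure show a bond order of 1.24 for C8-N5 at the transition state, a bond order of 1.22 for C2-C9 and a bond order of 1.60 for C9-N5. The bridge itself shows a bond order of 2.32 for N1-N3.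

The motion across the saddle point is the next thing to look at. This structure carries a single imaginary frequency of 476i cm-1. C8-N1 makes up 45% of the stretching of the two breaking bonds in the imaginary mode, and N3-C2 makes up 55% of the stretching of the two breaking bonds in the imaginary mode. Followed from reactant to products, the path runs in one stage.

Last come the energies. The level is ωB97X-D/def2-SVP//B3LYP-D3(BJ)/def2-SVP in the gas phase and the energies are given in electronic energy, unless something else is named; a barrier is counted from the reactant at its lowest located minimum. Over the whole step the calculation arrives at a reaction energy of -35.9 kcal/mol in electronic energy between the separate, relaxed molecules of the two sides at ωB97X-D/def2-SVP//B3LYP-D3(BJ)/def2-SVP in the gas phase. The climb to the saddle point comes out as a barrier in electronic energy above the reactant at its lowest located minimum at ωB97X-D/def2-SVP//B3LYP-D3(BJ)/def2-SVP in the gas phase that comes to 9.6 kcal/mol. The blind forecast of 26.0 kcal/mol for the barrier in electronic energy above the reactant at its lowest located minimum at ωB97X-D/def2-SVP//B3LYP-D3(BJ)/def2-SVP in the gas phase lies 16.4 kcal/mol over the calculated value.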